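What can be read off the drawing alone? The reactant is `CC(C)(N)C(N)C(=O)O`, with labels `C[C:2](C(N)[C:4](O)=[O:6])([NH2:7])[CH3:1]`. C2 is a saturated carbon that bears two methyl groups, one of them C1, the amino nitrogen N7, and the neighbouring carbon with its own amino group. That neighbouring carbon links C2 to C4, the carbon of the carboxylic acid group, whose doubly bonded oxygen is O6. H7 sits on N7. The product is `[H]/N=C(\C)C(N)C(C)(O)O`.

Which bonds have to change? C2-C1 breaks and C1-C4 forms, so the methyl group moves from one carbon to the other. N7-H7 breaks and O6-H7 forms, so the hydrogen moves from nitrogen to oxygen. C2-N7 rises to a double bond, and C4-O6 drops to a single bond. The reacting atoms N7, C2, C1, C4, O6 and H7 make up a ring of six atoms in the transition state.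

What would one expect without any number? The forecaster reasoned that a saturated carbon bonded partly to two centres at once should be costly. It reasoned that a methyl group should migrate poorly and that nothing cationic would push it, so the barrier was expected to be very high. The forecaster thought that H7 would become acidic only once the departing methyl group had built imine character at C2. It reasoned that O6 would want the hydrogen only as charge grew on it while the methyl group added to C4. So the forecaster expected C1-C4 to change before O6-H7. The forecaster pictured a path in two stages, with the hydrogen transfer expected to come after the saddle point. The transition state itself was expected to be central.

Before any of this can be tested, two conventions have to be known. On the energies, what follows is electronic energy at B3LYP-D3(BJ)/def2-SVP in the gas phase wherever nothing else is named, with each barrier counted from the minimum at the reactant end of the path. On the bonds, bond orders are Wiberg bond orders in the IAO basis.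

Where along the path is the top? The calculation gives that the transition state lies at 58% of the stretch of the path in which the bonds change. What matters there is how the methyl carbon stands between its two partners and where H7 sits: 58% into the stretch of the path in which the bonds change, the electronic energy at B3LYP-D3(BJ)/def2-SVP in the gas phase stands at 69.4 kcal/mol above the minimum at the reactant end of the path; C1-C4 is 2.08 Å long (bond order 0.45), O6-H7 is 1.66 Å long (0.14), C2-C1 is 2.44 Å long (0.23), N7-H7 is 1.06 Å long (0.75). On the position: the blind forecast that the transition state would be central holds: judged by how far the bond changes have come, the transition state is central.

How high is that top? The calculation gives a barrier of 69.4 kcal/mol in electronic energy above the minimum at the reactant end of the path at B3LYP-D3(BJ)/def2-SVP in the gas phase. A second level on the same geometry gives a barrier of 74.2 kcal/mol in electronic energy above the minimum at the reactant end of the path at ωB97M-V/def2-TZVP//B3LYP-D3(BJ)/def2-SVP in the gas phase. On the height: the blind forecast of 58.0 kcal/mol for the barrier in electronic energy above the minimum at the reactant end of the path at B3LYP-D3(BJ)/def2-SVP in the gas phase came out 11.4 kcal/mol too low.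

What is left to look at beyond the saddle point? The hydrogen, and whether the methyl carbon has settled on C4. Close to the product end, 98% into the stretch of the path in which the bonds change, the electronic energy at B3LYP-D3(BJ)/def2-SVP in the gas phase stands at 32.8 kcal/mol above the minimum at the reactant end of the path; C1-C4 is 1.66 Å long (bond order 0.92), O6-H7 is 1.01 Å long (0.69), C2-C1 is 2.61 Å long (0.01), N7-H7 is 1.63 Å long (0.18).

Which sequence does the calculation settle? For the carbon-carbon cleavage and the nitrogen-hydrogen cleavage, along the path C2-C1 changes before N7-H7. For the two bonds to H7, along the path N7-H7 and O6-H7 change together. On the sequence that was put forward: the blind forecast that C1-C4 would change before O6-H7 along the path has the numbers leaning in its favour: they put C1-C4 ahead, though not by enough on every measure for a firm call. On the shape of the path: the forecast that the path would run in two stages does not hold: along the path the bonds change in one stage.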